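`CC(=O)N1[CH2:8][CH:5]=[C:3](c2ccc(C#N)cc2)[CH2:7]1`

The reactant carries an acetyl group on the ring nitrogen, and that nitrogen is flanked by the two saturated ring carbons C7 and C8. C8 bears H8 and is joined to C5. C7 bears H7 and is joined to C3, and C3, at one end of the C5-C3 double bond, carries a para-cyanophenyl group. As drawn, the step is `CC(=O)N1[CH2:8][CH:5]=[C:3](c2ccc(C#N)cc2)[CH2:7]1>>CC(=O)n1[cH:8][cH:5][c:3](-c2ccc(C#N)cc2)[cH:7]1.[H][H]`. As drawn, from left to right, this step is a loss of dihydrogen from a five-membered ring (a 1,4-elimination across the ring). The drawing asks that H8-C8 and C7-H7 break and that H8-H7 forms. In the product ring as drawn, C8-C5 and C3-C7 gain double-bond character, and C5-C3 drops to a single bond.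

The forecaster reasoned that the two hydrogens would pass to each other across the ring through one cyclic transition state, so the path should run in one stage with no intermediate. It reasoned that two strong carbon-hydrogen bonds would have to stretch before the new bond between the hydrogens paid back the cost. The ring is unsymmetrical, and the forecaster mistakenly argued that negative character at C7 would be relayed through C3 into the cyanophenyl ring; C3 is the middle carbon of the allyl unit, so such charge would spread to C5 instead. On the forecaster's premise, H7 should leave as the more proton-like hydrogen, with C7-H7 stretching before H8-C8. The forecaster pictured the transfer as synchronous in character, so the transition state should be central.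

For the energies discussed below, unless something else is named, an energy here is an electronic energy at B3LYP-D3(BJ)/def2-SVP in the gas phase and a barrier is counted from the minimum at the reactant end of the path. For the bonds, by bond order is meant the Wiberg bond order in the IAO basis.

Where on the path does the transition state lie? 36% of the stretch of the path in which the bonds change lies before the transition state. The atoms to look at there are H7, H8, C7 and C8. 36% into the stretch of the path in which the bonds change, the electronic energy at B3LYP-D3(BJ)/def2-SVP in the gas phase stands at 57.7 kcal/mol above the minimum at the reactant end of the path; H8-H7 is 1.09 Å long (bond order 0.40), H8-C8 is 1.52 Å long (0.47), C7-H7 is 1.50 Å long (0.48). The blind forecast that the transition state would be central holds: judged by how far the bond changes have come at the transition state, 46% on average (under 40% early, over 60% late), the transition state is central; the per cent of the stretch says where it lies on the way, which is another measure.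

A second estimate of the climb to this point is a barrier that comes to 60.2 kcal/mol above the minimum at the reactant end of the path, in electronic energy at ωB97M-V/def2-TZVP//B3LYP-D3(BJ)/def2-SVP in the gas phase. The path's own figure is a barrier that comes to 57.7 kcal/mol above the minimum at the reactant end of the path, in electronic energy at B3LYP-D3(BJ)/def2-SVP in the gas phase. The blind forecast of 50.0 kcal/mol for the barrier in electronic energy above the minimum at the reactant end of the path at B3LYP-D3(BJ)/def2-SVP in the gas phase came out 7.7 kcal/mol too low.

Do H8-C8 and C7-H7 change one after the other? The blind forecast that C7-H7 would change before H8-C8 along the path does not hold: along the path H8-C8 and C7-H7 change together. For the two bonds that break, H8-C8 reaches half of its change at 37% of the stretch of the path in which the bonds change, and C7-H7 reaches half of its change at 37% of that stretch. On the forming bond, H8-H7 reaches half of its change at 41% of that stretch, and along the path H8-C8 and H8-H7 change together. As for the profile as a whole, the blind forecast that the path would run in one stage holds: the path has a single stage.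

The next bond to look at is H8-H7. 78% into the stretch of the path in which the bonds change, the electronic energy at B3LYP-D3(BJ)/def2-SVP in the gas phase stands at 38.0 kcal/mol above the minimum at the reactant end of the path; H8-H7 is 0.78 Å long (bond order 0.87), H8-C8 is 1.94 Å long (0.09), C7-H7 is 1.92 Å long (0.09). The point at 78% of that stretch is not the path's end: its energy stands 23.7 kcal/mol above the minimum at the product end of the path. The calculation gives a reaction energy of 14.3 kcal/mol between the minima at the two ends of the path, in electronic energy at B3LYP-D3(BJ)/def2-SVP in the gas phase.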